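In `C/[N:8]=[N+:2](\C)[N-:1]C1CC1`, a chain of three nitrogens, N1 carries a cyclopropyl group and the formal negative charge, N2 carries a methyl group and the formal positive charge, and N8 carries a methyl group and a double bond to N2. In `CO[CH:3]=[CH2:6]`, C3 bears a methoxy group and C6 is a bare methylene end. The reaction as drawn is `C/[N:8]=[N+:2](\C)[N-:1]C1CC1.CO[CH:3]=[CH2:6]>>CO[C@H:3]1[N:1](C2CC2)[N:2](C)[N:8](C)[CH2:6]1`. As drawn, from left to right, this step is a 1,3-dipolar cycloaddition of an azimine to an alkene. N8-C6 forms and N1-C3 forms, so a ring of five atoms closes through N1, N2, N8, C6 and C3. C6-C3 drops to a single bond, and N8-N2 drops to a single bond. The saddle point between the two sides is exo, with the methoxy group as the reference.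

The forecaster reasoned that the azimine was a comparatively unstabilised dipole. It expected a barrier lower than for well-delocalised dipoles such as azides. The forecaster thought that the methoxy-bearing alkene would reinforce this. The forecaster reasoned that two pi bonds would be traded for two new sigma bonds to carbon. It expected an exothermic reaction tempered by lone-pair repulsion along the nitrogen chain of the product.

Unless something else is named, barriers are counted from the separated molecules and given in electronic energy, in the gas phase, at ωB97M-V/def2-TZVP//B3LYP-D3(BJ)/def2-SVP. The calculation places the saddle point at a barrier that comes to 22.9 kcal/mol above the separated molecules, in electronic energy at ωB97M-V/def2-TZVP//B3LYP-D3(BJ)/def2-SVP in the gas phase. On the height of this saddle point, the blind forecast of 11.0 kcal/mol for the barrier in electronic energy above the separated molecules at ωB97M-V/def2-TZVP//B3LYP-D3(BJ)/def2-SVP in the gas phase was 11.9 kcal/mol too low.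

The same saddle point carries other numbers when the kind of energy changes. The zero-point correction gives a barrier that comes to 24.0 kcal/mol above the separated molecules, in electronic energy with zero-point energy at ωB97M-V/def2-TZVP//B3LYP-D3(BJ)/def2-SVP in the gas phase. Thermal correction brings a barrier that comes to 23.3 kcal/mol above the separated molecules, in enthalpy at ωB97M-V/def2-TZVP//B3LYP-D3(BJ)/def2-SVP in the gas phase. The free energy of activation is the difference in Gibbs free energy between the transition state and the separated reactants, the quantity that enters a rate constant. The harmonic treatment yields a barrier that comes to 37.4 kcal/mol above the separated molecules, in free energy (harmonic, 1 atm) at ωB97M-V/def2-TZVP//B3LYP-D3(BJ)/def2-SVP in the gas phase. Treating the low modes after Grimme yields a barrier that comes to 37.6 kcal/mol above the separated molecules, in free energy (low modes after Grimme, 1 atm) at ωB97M-V/def2-TZVP//B3LYP-D3(BJ)/def2-SVP in the gas phase. The other standard state leads to a barrier that comes to 35.6 kcal/mol above the separated molecules, in free energy (harmonic, 1 M) at ωB97M-V/def2-TZVP//B3LYP-D3(BJ)/def2-SVP in the gas phase, and with the Grimme treatment to a barrier that comes to 35.7 kcal/mol above the separated molecules, in free energy (low modes after Grimme, 1 M) at ωB97M-V/def2-TZVP//B3LYP-D3(BJ)/def2-SVP in the gas phase.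

The method can change as well, while the geometries stay. Keeping the structures of the saddle point and of the minima on both sides as B3LYP-D3(BJ)/def2-SVP gave them, the barrier in electronic energy above the separated molecules in the gas phase is 17.3 kcal/mol at B3LYP-D3(BJ)/def2-SVP, 26.6 kcal/mol at B3LYP/6-31G(d), 22.7 kcal/mol at B3LYP-D3(BJ)/def2-TZVP and 22.9 kcal/mol at ωB97M-V/def2-TZVP. From B3LYP-D3(BJ)/def2-SVP to B3LYP/6-31G(d)//B3LYP-D3(BJ)/def2-SVP the barrier, counted from the separated molecules, rises by 9.3 kcal/mol; both barriers are in electronic energy in the gas phase. From B3LYP-D3(BJ)/def2-SVP to B3LYP-D3(BJ)/def2-TZVP//B3LYP-D3(BJ)/def2-SVP the barrier, counted from the separated molecules, rises by 5.4 kcal/mol; both barriers are in electronic energy in the gas phase.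

Continuum media come last. For acetonitrile, the barrier, counted from the separated molecules, rises by 2.9 kcal/mol on the way from the gas phase into a conductor-like polarizable continuum model of acetonitrile, at B3LYP-D3(BJ)/def2-SVP, in electronic energy, and the barrier, counted from the separated molecules, rises by 2.1 kcal/mol on the way from the gas phase into the SMD (solvation model based on density) continuum model of acetonitrile, at B3LYP-D3(BJ)/def2-SVP, in electronic energy. For toluene, the barrier, counted from the separated molecules, rises by 1.7 kcal/mol on the way from the gas phase into a conductor-like polarizable continuum model of toluene, at B3LYP-D3(BJ)/def2-SVP, in electronic energy, and the barrier, counted from the separated molecules, moves by 0.7 kcal/mol on the way from the gas phase into the SMD (solvation model based on density) continuum model of toluene, at B3LYP-D3(BJ)/def2-SVP, in electronic energy: the two values count as about the same.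

The path leads on to the ring. The step ends with a reaction energy that comes to -23.8 kcal/mol between the minima at the two ends of the path, in electronic energy at ωB97M-V/def2-TZVP//B3LYP-D3(BJ)/def2-SVP in the gas phase. The geometry method gives a reaction energy that comes to -17.4 kcal/mol between the minima at the two ends of the path, in electronic energy at B3LYP-D3(BJ)/def2-SVP in the gas phase. The two sides show a reaction energy that comes to -39.0 kcal/mol between the separate, relaxed molecules of the two sides, in electronic energy at ωB97M-V/def2-TZVP//B3LYP-D3(BJ)/def2-SVP in the gas phase. The blind forecast of -38.0 kcal/mol for the reaction energy in electronic energy between the separate, relaxed molecules of the two sides at ωB97M-V/def2-TZVP//B3LYP-D3(BJ)/def2-SVP in the gas phase was 1.0 kcal/mol too high, which counts as a hit.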